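One bond forms and one breaks on this palladium alkyl: `[Pd+:6]<-1([CH2:2][CH2:3]c2cnc3c(c2)C(N(C[C@@H](CCN2CCC2)O3)C)=O)<-[n:5]2ccccc2-c2cccc[n:1]21>>[PdH+:6]<-1<-2(<-[CH2:2]=[CH:3]2c2cnc3O[C@H](CCN4CCC4)CN(C)C(c3c2)=O)<-[n:1]2ccccc2-c2[n:5]1cccc2`

As drawn, Pd6-H3 forms, and C3-H3 breaks; C3 joins Pd6 as part of the bound alkene. The change drawn is a beta-hydride elimination at cationic palladium. The ligands on Pd6 at the start include bipyridine. The geometries and energies come from OrbMol v2, a neural network potential. At the start H3 and C3 are held by Pd6 in an agostic contact that is not drawn. This is a single step of the cycle, from a complex taken as already formed. The complex bears one positive charge in all, and the counterion was left out. The chain on palladium ends at C3 in a pyridine ring, fused to a seven-membered ring that holds an amide and an ether oxygen, and a side chain from that ring carries a four-membered azetidine.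

A forecast came first, and it saw the drawing, the type of step and a note on the start, with no number in hand. The forecaster judged the start to be already far along the path, with H3 resting on the metal, no site to open and no ligand to leave. A cationic metal under a weakly donating neutral bipyridine looked strongly electrophilic, which pointed to a small barrier for a short slide of H3 from C3 to Pd6 while C2 and C3 rotated to hold the metal side-on. The aryl ring on C3 seemed to weaken the bond and to help the new double bond, but its electron-poor nitrogen and carbonyl made a poorer alkene donor and its bulk hindered the side-on hold, and these effects were taken to roughly cancel. The azetidine and the ring ether were treated as spectators, on the assumption that nothing folded onto the metal. A hydride facing a bipyridine nitrogen, and a substituted alkene holding less well than the agostic alkyl, made the step look mildly uphill, with a late saddle point lying near the end in energy. At that saddle the forecaster pictured Pd6-H3 as almost a full hydride bond and C3-H3 as largely broken, well beyond an agostic length.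

The calculation comes next, with the moving hydrogen first. C3-H3 is 1.26 Å in the first minimum and 1.71 Å in the transition state. The forecast of 1.52 Å for C3-H3 at the saddle was 0.19 Å too short. Pd6-H3 passes from 1.54 Å at the saddle point to 1.51 Å in the second minimum. The guess of 1.57 Å for Pd6-H3 in the transition state lay 0.03 Å too long. The angle C3-H3-Pd6 goes from 88° in the transition structure to 63° in the second minimum. The carbons on the metal follow. Pd6-C3 is 2.27 Å in the first minimum and 2.25 Å in the transition structure. Pd6-C2 stands at 2.07 Å in the transition state, against 1.99 Å in the first minimum and 2.19 Å in the second minimum. In the first minimum C2-C3 is 1.47 Å, at the saddle point 1.41 Å, in the second minimum 1.37 Å. The bipyridine nitrogens come after them. Pd6-N1 measures 2.14 Å at the transition state, against 2.08 Å in the first minimum and 2.19 Å in the second minimum. At the transition state Pd6-N5 is 2.11 Å; it is 2.14 Å in the first minimum and 2.07 Å in the second minimum.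

The energies close this note. OrbMol v2 was fitted to ωB97M-V/def2-TZVPD, and a small network trained at that level on similar steps corrected its electronic energies. At the start C2 stands across Pd6 from N5, at the end the former H3 from N1; rearranged forms were not examined. The scale is gas-phase electronic energy, from the starting form. The path crosses a saddle point 3.0 kcal/mol above the start. The path was followed from a single initial conformer. For the barrier the guess was 5.0 kcal/mol, 2.0 kcal/mol too high. The step ends 1.4 kcal/mol below its start. The guess of 3.0 kcal/mol for end minus start came out 4.4 kcal/mol too high. Zero-point energy is left out of the electronic energies. In one direction, forward or back, the barrier lies near the method's error.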